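Bonds to break in `CN(C)C(=O)[C:2]1=[CH:9][C@H:8](C)[O:4][C:3](=O)[CH2:6]1>>CN(C)C(=O)[C:2](/[CH:9]=[CH:8]\C)=[CH2:6].O=[C:3]=[O:4]`: C6-C3 and C8-O4. Nothing forms between atoms that were apart; what gets made is bond order on pairs already joined. C6-C2 rises to a double bond, C9-C8 rises to a double bond, O4-C3 rises to a double bond, and C2-C9 drops to a single bond.

Now the reactant itself, `C[C@H:8]1[CH:9]=[C:2](C(=O)N(C)C)[CH2:6][C:3](=O)[O:4]1`. It is a six-membered cyclic ester, with five carbons and one oxygen in the ring. Walking round from C2: C2 carries the dimethylamide group and a double bond to C9, C9 is joined to C8, C8 carries the methyl group and the ring oxygen O4, O4 is joined to the carbonyl carbon C3, C3 is joined to the methylene carbon C6, and C6 links back to C2. Put that walk beside the list of changes and all six ring bonds are on it, so every link of the ring changes in this step.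

Cutting C6-C3 and C8-O4 divides the ring into two fragments. One fragment is C3 with O4 and the carbonyl oxygen: C3 ends up with a double bond to each oxygen, and that is carbon dioxide, `O=C=O`. The other fragment is the four-carbon chain C6, C2, C9, C8, still bearing its methyl group and its dimethylamide group. It comes out as the diene `[CH2:6]=[C:2](/[CH:9]=[CH:8]\C)C(=O)N(C)C`, with the single bond C2-C9 between the double bonds C6-C2 and C9-C8. C6 ends as a terminal methylene. C8 is the one stereocentre drawn in the reactant; in the diene it is an alkene carbon, and C9-C8 is drawn cis, with C2 and the methyl group on the same side.

Each number in a solvent rests on single points at the gas-phase geometries, in electronic energy at B3LYP-D3(BJ)/def2-SVP, and is set against the gas phase; the barrier is counted from the minimum at the reactant end of the path; up to 0.5 kcal/mol counts as about the same. The calculation gives a barrier of 40.4 kcal/mol in the gas phase. For acetonitrile, the conductor-like model lowers the barrier by 1.9 kcal/mol; SMD lowers it by 1.7 kcal/mol. For toluene, the conductor-like model lowers the barrier by 1.0 kcal/mol; SMD lowers it by 0.7 kcal/mol. In the conductor-like model the barrier comes out 0.9 kcal/mol lower in acetonitrile than in toluene. The charges are IAO charges. The labelled atoms are C2, C3, C6, C8, C9 and O4, the ring atoms of the reactant as drawn: at them C6-C3 and C8-O4 break, C6-C2, C9-C8 and O4-C3 rise to double bonds, and C2-C9 drops to a single bond. The labelled atoms bear 0.18 e more charge, whatever its sign, at the transition state than at the reactant end of the path. Take 100 steps computed alike whose labelled atoms bear over 0.10 e more charge, signs aside, at the transition state: acetonitrile in the conductor-like model lowers the barrier in 64 of them, leaves it about the same in 20 and raises it in 16; this step is among the 64 with the lower barrier; in SMD acetonitrile lowers this step's barrier. B3LYP-D3(BJ)/def2-SVP puts this step's gas-phase barrier too low: on the same geometries ωB97M-V/def2-TZVP gives 47.4 kcal/mol.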